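`O=[S@:3]1[CH2:1][CH:7]=[CH:5][C@@H:8](c2cccc(Cl)c2)[O:9]1`

How far along its path does the saddle point of the step below lie, and where does that stand among the steps of its class? At the saddle point the reacting atoms form a ring of six atoms, S3, C1, C7, C5, C8 and O9, in an endo shape, and the reaction as drawn is `O=[S@:3]1[CH2:1][CH:7]=[CH:5][C@@H:8](c2cccc(Cl)c2)[O:9]1>>O=[S:3]=[O:9].Clc1cccc(/[CH:8]=[CH:5]/[CH:7]=[CH2:1])c1`. The step drawn here, read from left to right, is a retro-hetero-Diels-Alder loss of sulfur dioxide from a sultine to a diene.

The reactant, `O=[S@:3]1[CH2:1][CH:7]=[CH:5][C@@H:8](c2cccc(Cl)c2)[O:9]1`, is drawn with a sultine ring of six members. Going round it from sulfur, S3 is bonded to the methylene carbon C1, C1 to the alkene carbon C7, C7 by a double bond to C5, C5 to the saturated carbon C8, C8 to the ring oxygen O9, and O9 back to S3. S3 also carries a second oxygen, doubly bonded and outside the ring. Both S3 and C8 are drawn as stereocentres.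

The groups at the reacting atoms are few. C8 carries one hydrogen and a phenyl ring, and that phenyl ring has a chlorine at the meta position relative to C8. C1 carries two hydrogens and no other group. C7 and C5 carry one hydrogen each. The chlorine stands outside the ring of bonds that change, and so does the whole aryl group apart from its link to C8.

Reading the two sides against each other gives the changes. Two bonds break: C1-S3 and C8-O9. No two atoms that were apart become bonded. C1-C7 rises to a double bond, C5-C8 rises to a double bond, and C7-C5 drops to a single bond. O9-S3 rises to a double bond. One molecule thus becomes two. Sulfur dioxide, `O=[S:3]=[O:9]`, takes S3, O9 and the oxygen from outside the ring. The diene, `[CH2:1]=[CH:7]/[CH:5]=[CH:8]/c1cccc(Cl)c1`, takes the chain C1, C7, C5, C8, with a methylene end at C1 and the aryl group at C8. Its double bond between C5 and C8 is drawn trans. Of the two breaking bonds, C1-S3 joins sulfur to the methylene carbon, and C8-O9 joins the ring oxygen to the carbon that bears the aryl group.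

How far a bond has come means the share that it has made of its change in Wiberg bond order between the path's two ends; energies are electronic, at B3LYP-D3(BJ)/def2-SVP, in the gas phase, counted from the minimum at the reactant end of the path. The barrier comes to 16.6 kcal/mol, the reaction energy to +4.5 kcal/mol. At the saddle point C1-S3 measures 2.18 Å (bond order 0.47) and C8-O9 measures 1.97 Å (bond order 0.40). At the saddle point the two breaking bonds have come 51% of their way on the mean; its class, 134 steps computed alike, has a median of 55%, with eight of ten from 52% to 57%: this step lies at the lower edge of that span, within a point of its end. Cut in two at their median reaction energy, +6.8 kcal/mol, these steps part so: the less uphill half has its saddle points at a median of 54%, the other half at 56%: in this class the bonds have come less far at the saddle points of the less uphill steps; this step is of the less uphill half. Three classes, computed alike and ordered by their median reaction energies, each with that median and, behind it, the median of how far the bonds have come at its saddle points: a 1,3-dipolar cycloaddition of an azomethine ylide to an alkene, 259 steps: -43.0 kcal/mol, 27%; a retro-Diels-Alder loss of dinitrogen from a 3,6-dihydropyridazine to a diene, 337 steps: -31.5 kcal/mol, 39%; this step's class, 134 steps: +6.8 kcal/mol, 55%. On a next step of this step's class allow for 3 points to either side of the class's median: eight of ten or more of its steps lie within that; less far the less uphill that next step is.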